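Exam question: through which changes of bonds, and over what barrier, does the step `COC(=O)c1ccc(C[CH2:8][C:1](=O)[CH:2]=[N+:5]=[N-:6])cc1>>COC(=O)c1ccc(C[CH2:8][CH:2]=[C:1]=O)cc1.[N:5]#[N:6]` run?

C8-C2 forms, C8-C1 breaks and C2-N5 breaks. In the drawn reactant, C1 bears the carbonyl oxygen and stands between C8 and C2. C8 is a methylene carbon of the side chain, and a second methylene group joins it to the benzene ring, para to the ester group. C2 bears one hydrogen and the chain of N5 and N6, with a positive formal charge on N5 and a negative one on N6. In the drawn products, C8 is bonded to C2, and C2 keeps its one hydrogen. C1 is left with C2 and its oxygen alone, C1-C2 rises to a double bond, N5-N6 rises to a triple bond, and N5 and N6 leave as dinitrogen. C8 thus moves from C1 to C2. The benzene ring and the ester group are drawn alike on both sides.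

As drawn, from left to right, this step is a Wolff rearrangement.

Three things stay open: how high the barrier is, where the transition state lies, and in what sequence C2-N5 and the two bonds at C8 change. For the path itself, what follows is electronic energy at B3LYP-D3(BJ)/def2-SVP in the gas phase wherever nothing else is named, with each barrier counted from the minimum at the reactant end of the path. The bond orders are of Wiberg's kind, in the IAO basis and the charges are IAO charges.

Look at C2 and N5, with C8 beside them: at 25% of the stretch of the path in which the bonds change the electronic energy at B3LYP-D3(BJ)/def2-SVP in the gas phase is 42.2 kcal/mol above the minimum at the reactant end of the path, with C8-C2 at 2.32 Å (bond order 0.10), C8-C1 at 1.57 Å (0.86), C2-N5 at 1.92 Å (0.46).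

Where does the transition state lie? The transition state lies at 37% of the stretch of the path in which the bonds change. Judged by how far the bond changes have come at the transition state, 40% on average (under 40% early, over 60% late), the transition state is central; the per cent of the stretch says where it lies on the way, which is another measure.

How high does it stand? The calculation arrives at a barrier of 44.1 kcal/mol in electronic energy above the minimum at the reactant end of the path at B3LYP-D3(BJ)/def2-SVP in the gas phase. Beside it stands a barrier of 35.1 kcal/mol in electronic energy above the minimum at the reactant end of the path at ωB97M-V/def2-TZVP//B3LYP-D3(BJ)/def2-SVP in the gas phase.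

Do the bonds change together or one after the other? Along the path C8-C2 lags behind C2-N5, and along the path C8-C1 lags behind C2-N5.

At what place on the stretch does each bond reach half of its change? C2-N5 reaches half of its change at 17% of the stretch of the path in which the bonds change, C8-C2 reaches half of its change at 62% of that stretch, and C8-C1 reaches half of its change at 59% of that stretch.

And how does C2-N5 stand against the two bonds at C8 at the saddle point? At the transition state, C2-N5 is further along than C8-C2, and at the transition state, C8-C1 is less advanced than C2-N5.

Along the path the bonds change in one stage.

Look next at C8, with its bonds to C2 and C1: at 98% of the stretch of the path in which the bonds change the electronic energy at B3LYP-D3(BJ)/def2-SVP in the gas phase is 0.8 kcal/mol below the minimum at the reactant end of the path, with C8-C2 at 1.58 Å (bond order 0.90), C8-C1 at 2.14 Å (0.09), C2-N5 at 2.93 Å (0.00).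

The point at 98% of that stretch is not the path's end: its energy stands 21.9 kcal/mol above the minimum at the product end of the path. The calculation finds a reaction energy in electronic energy between the minima at the two ends of the path at B3LYP-D3(BJ)/def2-SVP in the gas phase that comes to -22.7 kcal/mol. This step's reaction energy is better taken from ωB97M-V/def2-TZVP, which on the same geometries gives -32.7 kcal/mol.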